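Let us begin with what the forecaster could see and what it could not. It had the two drawn molecules, the product, the list of bonds that change, the method and the medium. It had no energy, no length and no bond order from the calculation. Here is the reaction on the board: `Br[C:8]#[N+:6][O-:5].CC[C:9](C=O)=[CH2:3]>>CC[C@@:9]1(C=O)[O:5][N:6]=[C:8](Br)[CH2:3]1`. To fix the names, partner A is `[O-:5][N+:6]#[C:8]Br`, which bears O5, N6 and C8, and partner B is `[CH2:3]=[C:9](C=O)CC`, which bears C3 and C9. As drawn, two bonds form, C8-C3 and O5-C9, and they close a five-membered ring in the product, with bromine on C8 and with the ethyl and formyl groups both on C9. C3 is a plain methylene end.

Now the reasoning from the structures alone. The forecaster reasoned that the carbon end of partner A would engage the methylene carbon readily, since it saw that carbon as the open end of the alkene and mistook it for the nucleophilic end (the formyl group in fact makes it the electrophilic one). It expected the oxygen end to find a poorer partner in the carbon that bears the ethyl and formyl groups, so the bond to oxygen should be the longer of the two at the saddle point. For the height of the climb, the forecaster argued that the formyl group would help the alkene along, while the fully substituted carbon and the bromine would push the barrier back up somewhat. Both new bonds should still be long at the saddle point, and the forecaster concluded that the transition state would be early.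

We turn to the calculation, geometry before energy. The reacting atoms form a ring of five atoms at the saddle point, with the formyl group s-cis to the reacting double bond beside it, and the structure has a single imaginary frequency of 344i cm-1. For the carbon-carbon contact the optimised structure shows C8-C3 measuring 2.25 Å at the transition state. On that distance, the forecast of 2.15 Å for C8-C3 was 0.10 Å too short, which counts as a hit. For scale, the path ends with C8-C3 measuring 1.50 Å at the product end of the path. The contact to oxygen comes next, and we find O5-C9 measuring 2.52 Å at the transition state. The forecast of 2.45 Å for O5-C9 was 0.07 Å too short, which counts as a hit. In the ring as finally made we have O5-C9 measuring 1.46 Å at the product end of the path.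

How far along are the bonds at this point? A word on definitions: the charges are IAO charges and the bond orders are of Wiberg's kind, in the IAO basis, at B3LYP-D3(BJ)/def2-SVP. Counted that way, C8-C3 stands at 26% of its change in bond order at the transition state, and O5-C9 stands at 14% of its change in bond order. We also note that on average the two forming bonds stand at 20% of their change in bond order. The old multiple bonds can be asked as well: the calculation gives a bond order of 2.09 for C8-N6 and a bond order of 1.62 for C3-C9. As for where the saddle point sits on the path, the blind forecast that the transition state would be early holds: the saddle point is early.

What remains is the energy, and we need a convention for it: unless something else is named, an energy here is an electronic energy at ωB97M-V/def2-TZVP on geometries from B3LYP-D3(BJ)/def2-SVP in the gas phase, and a barrier is counted from the complex of the two partners. The whole step comes with a reaction energy in electronic energy between the minima at the two ends of the path at ωB97M-V/def2-TZVP//B3LYP-D3(BJ)/def2-SVP in the gas phase that comes to -53.5 kcal/mol. What does it cost to reach the saddle point from the free molecules? There, the 11.3 kcal/mol of electronic energy to distort partner A, the 5.5 kcal/mol of electronic energy to distort partner B and the electronic interaction energy of -12.6 kcal/mol between them add up to the barrier of 4.2 kcal/mol in electronic energy above the separated molecules at B3LYP-D3(BJ)/def2-SVP in the gas phase. Counted from the complex, we obtain a barrier in electronic energy above the complex of the two partners at ωB97M-V/def2-TZVP//B3LYP-D3(BJ)/def2-SVP in the gas phase that comes to 11.9 kcal/mol. For this height, the blind forecast of 11.5 kcal/mol for the barrier in electronic energy above the complex of the two partners at ωB97M-V/def2-TZVP//B3LYP-D3(BJ)/def2-SVP in the gas phase was 0.4 kcal/mol too low, which counts as a hit.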